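Start with the drawing: `CC(=O)O[C:10]([CH-:4][N+:1](C)=[CH2:9])=[C:6](C)[CH3:3]>>CC(=O)O/[C:10](=[CH:4]/[N:1](C)[CH3:9])[C:6](C)=[CH2:3]`. C9 is a methylene end, joined by a double bond to N1, and N1 carries a methyl group and a formal positive charge. Next to N1 stands C4, with a formal negative charge. C4 is joined to C10, which bears the acetoxy group. C10 is joined by a double bond to C6, and C6 carries two methyl groups as drawn, one of them C3, which holds H3. What has to change? H3-C3 breaks and H3-C9 forms. C3-C6 rises to a double bond, as does C10-C4, while C6-C10 and N1-C9 each drop to a single bond.

As drawn, from left to right, this step is a [1,6] shift of hydrogen from a methyl group, cis to the dipole on the far carbon of the vinyl group, to the methylene end of a vinyl azomethine ylide, giving an N-methyl-1-aminodiene.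

A sceptic asks three things here. How high is the saddle point? Does that height depend on the kind of energy quoted? Does it depend on the level of theory?

The terms of the count have to be fixed beforehand: here the level is ωB97M-V/def2-TZVP//B3LYP-D3(BJ)/def2-SVP in the gas phase, energies are told in electronic energy and a barrier is measured from the reactant at its lowest located minimum, save where something else is named. For this shift the calculation finds a barrier of 8.0 kcal/mol above the reactant at its lowest located minimum, in electronic energy at ωB97M-V/def2-TZVP//B3LYP-D3(BJ)/def2-SVP in the gas phase.

That number still leaves out the vibrations of the molecule, so what do they do? The zero-point term brings the count to a barrier of 6.1 kcal/mol above the reactant at its lowest located minimum, in electronic energy with zero-point energy at ωB97M-V/def2-TZVP//B3LYP-D3(BJ)/def2-SVP in the gas phase. The next kind of energy offers a barrier of 5.4 kcal/mol above the reactant at its lowest located minimum, in enthalpy at ωB97M-V/def2-TZVP//B3LYP-D3(BJ)/def2-SVP in the gas phase.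

The free energy of activation is the difference in Gibbs free energy between the saddle point and the reactant, the quantity that enters a rate expression. The calculation places it at a barrier of 6.6 kcal/mol above the reactant at its lowest located minimum, in free energy (harmonic, 1 atm) at ωB97M-V/def2-TZVP//B3LYP-D3(BJ)/def2-SVP in the gas phase. What happens when the low modes are handled differently? The answer is a barrier of 6.8 kcal/mol above the reactant at its lowest located minimum, in free energy (low modes after Grimme, 1 atm) at ωB97M-V/def2-TZVP//B3LYP-D3(BJ)/def2-SVP in the gas phase. And the standard state? The first treatment then shows a barrier of 6.6 kcal/mol above the reactant at its lowest located minimum, in free energy (harmonic, 1 M) at ωB97M-V/def2-TZVP//B3LYP-D3(BJ)/def2-SVP in the gas phase. The second shows a barrier of 6.8 kcal/mol above the reactant at its lowest located minimum, in free energy (low modes after Grimme, 1 M) at ωB97M-V/def2-TZVP//B3LYP-D3(BJ)/def2-SVP in the gas phase.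

Now keep the geometries and ask what the method alone does to the barrier. On the geometries optimised at B3LYP-D3(BJ)/def2-SVP, the saddle point's and those of the minima on both sides, the barrier in electronic energy above the reactant at its lowest located minimum in the gas phase comes to 6.0 kcal/mol at B3LYP-D3(BJ)/def2-SVP, 8.3 kcal/mol at M06-2X/6-311+G(d,p), 6.8 kcal/mol at M06-2X/6-31G(d), 6.5 kcal/mol at ωB97X-D/6-311+G(d,p) and 8.0 kcal/mol at ωB97M-V/def2-TZVP. How far does each value stand from the one on which the geometries were optimised? Going from B3LYP-D3(BJ)/def2-SVP to M06-2X/6-311+G(d,p)//B3LYP-D3(BJ)/def2-SVP, in electronic energy in the gas phase, raises the barrier, counted from the reactant at its lowest located minimum, by 2.3 kcal/mol. Then, going from B3LYP-D3(BJ)/def2-SVP to M06-2X/6-31G(d)//B3LYP-D3(BJ)/def2-SVP, in electronic energy in the gas phase, moves the barrier, counted from the reactant at its lowest located minimum, by 0.8 kcal/mol: the two values count as about the same. Lastly, going from B3LYP-D3(BJ)/def2-SVP to ωB97X-D/6-311+G(d,p)//B3LYP-D3(BJ)/def2-SVP, in electronic energy in the gas phase, moves the barrier, counted from the reactant at its lowest located minimum, by 0.5 kcal/mol: the two values count as about the same.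

One question remains: where does the step lead? The step shows a reaction energy that comes to -19.0 kcal/mol between the minima at the two ends of the path, in electronic energy at B3LYP-D3(BJ)/def2-SVP in the gas phase. The calculation also has a reaction energy that comes to -21.5 kcal/mol between the minima at the two ends of the path, in electronic energy at ωB97M-V/def2-TZVP//B3LYP-D3(BJ)/def2-SVP in the gas phase.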